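Given `CC/[CH:5]=[N+:8](\C)[CH2-:7].CO[C:9](C)=[CH2:2]>>CC[C@@H:5]1[N:8](C)[CH2:7][CH2:2][C@:9]1(C)OC`, the forecaster thought of a reactive dipole meeting an alkene. The step drawn here, read from left to right, is a 1,3-dipolar cycloaddition of an azomethine ylide to an alkene. Partner A is `[CH2-:7]/[N+:8](C)=[CH:5]/CC`, which bears C5, C7 and N8, and partner B is `[CH2:2]=[C:9](C)OC`, which bears C2 and C9.

Start with what the drawing shows. In partner A, N8 stands in the middle and carries a methyl group. It is double-bonded to C5, which carries an ethyl group, and single-bonded to C7, a methylene end with the formal negative charge. In partner B, C2 is the methylene end of the double bond, and C9 carries a methyl group and a methoxy group. Two bonds form, C5-C9 and C7-C2, and a five-membered ring closes through N8. C5-N8 drops to a single bond. C9-C2 drops to a single bond.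

The forecaster reasoned that partner A carried no stabilizing acceptor. It thought such a dipole would be strongly nucleophilic and high-lying. The forecaster argued that partner B was an electron-rich alkene and that the orbital match would be poorer for that reason. The poorer match should push the barrier up, while the reactive dipole and the strongly exothermic ring closure should hold it down. The forecaster reasoned that C7 and C2 were the two unsubstituted ends and that contact between them would be easy. It expected C7-C2 to be the shorter of the two new bonds at the transition state. The forecaster thought C5-C9 would be longer because C5 carried an ethyl group and C9 a methyl and a methoxy group. The forecaster concluded that the strongly exothermic closure should place the transition state early.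

Now for the height of the climb. Here the level is ωB97M-V/def2-TZVP//B3LYP-D3(BJ)/def2-SVP in the gas phase, energies are told in electronic energy with zero-point energy and a barrier is measured from the complex of the two partners, save where something else is named. The barrier in electronic energy with zero-point energy above the complex of the two partners in the gas phase, always with the saddle point and the minima on both sides as optimised at B3LYP-D3(BJ)/def2-SVP, comes to 4.0 kcal/mol at B3LYP-D3(BJ)/def2-SVP, 5.8 kcal/mol at B3LYP/6-31G(d), 3.7 kcal/mol at M06-2X/6-31G(d), 6.0 kcal/mol at M06-2X/def2-TZVP and 5.5 kcal/mol at ωB97M-V/def2-TZVP. The blind forecast of 13.0 kcal/mol for the barrier in electronic energy with zero-point energy above the complex of the two partners at ωB97M-V/def2-TZVP//B3LYP-D3(BJ)/def2-SVP in the gas phase proved 7.5 kcal/mol too high.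

A chemist also wants to know who pays for that climb. The electronic distortion energy of partner B at B3LYP-D3(BJ)/def2-SVP in the gas phase, 11.5 kcal/mol, is larger than that of partner A, 4.6 kcal/mol. Against that cost stands an electronic interaction energy of -15.8 kcal/mol between the two distorted partners at the transition state at B3LYP-D3(BJ)/def2-SVP in the gas phase. Over the whole step, the path ends with a reaction energy of -62.1 kcal/mol in electronic energy with zero-point energy between the minima at the two ends of the path at ωB97M-V/def2-TZVP//B3LYP-D3(BJ)/def2-SVP in the gas phase.

Next comes the geometry of the saddle point. The optimised structure has C5-C9 measuring 2.48 Å at the transition state, and the forecast of 2.50 Å for C5-C9 proved 0.02 Å too long, which counts as a hit. On the other new bond, the saddle point has C7-C2 measuring 2.53 Å; the forecast of 2.20 Å for C7-C2 proved 0.33 Å too short. In the finished ring the same two bonds come to C5-C9 measuring 1.56 Å at the product end of the path and C7-C2 measuring 1.55 Å.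

The last question is where the saddle point lies on the path. By bond order is meant the Wiberg bond order in the IAO basis, by charge the IAO charge, at B3LYP-D3(BJ)/def2-SVP. The saddle point carries a C5-C9 bond order of 0.21 at the transition state and a C7-C2 bond order of 0.23. The bonds that the partners brought along stand at a C5-N8 bond order of 1.33, a C9-C2 bond order of 1.65 and a C7-N8 bond order of 1.33. C7-C2 and C5-C9 are about equally far along at the transition state, with a synchronicity of 0.98 at the transition state. The two forming bonds have made 22% of their change in bond order on average at the transition state. The blind forecast that the transition state would be early holds: the transition state is early.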